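`C[C@@:6]1([CH:7]=O)[CH:9]=[CH:1][CH:4]=[C:8]1C1CCCC1>>C[C:6]1=[CH:9][CH:1]=[CH:4][C@:8]1(C1CCCC1)[CH:7]=O`

`COC(=O)C[C:8]1=[CH:4][CH:1]=[CH:9][C@:6]1(C)[CH:7]=O>>COC(=O)C[C@@:8]1([CH:7]=O)[CH:4]=[CH:1][CH:9]=[C:6]1C`

Each of the two reactions drawn here, read from left to right, is a [1,5]-sigmatropic shift of an acyl group around a cyclopentadiene ring.

Same in both: the core is a cyclopentadiene, a ring of five carbons with two ring double bonds. Going round the labels, the ring runs C6, C9, C1, C4, C8 and back to C6. C6 is the saturated ring carbon and carries a methyl group and a formyl group, whose carbon is C7. The reactant's ring double bonds lie between C9 and C1 and between C4 and C8. In the cyclopentyl member and the (methoxycarbonyl)methyl member alike, C7-C8 forms and C7-C6 breaks. C6-C9 rises to a double bond, and so does C4-C1. C8-C4 drops to a single bond, and so does C1-C9. C6 and C8 are ring neighbours. The one group that differs is on C8: a saturated cyclopentyl ring in the cyclopentyl member, a methylene carbon bearing a methyl ester in the (methoxycarbonyl)methyl member. It sits directly on a reacting atom: C8 is where the new bond to C7 forms. In each product, C8 is the saturated ring carbon, carrying the formyl group and the member's own group, and C6 is a doubly bonded ring carbon carrying the methyl group.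

No structure is optimised anew for either level: the geometries are those of B3LYP-D3(BJ)/def2-SVP; the zero of both barriers is the reactant at its lowest located minimum; which barrier is the lower is said only for gaps over 1.0 kcal/mol; the kind of energy and the medium stay the same throughout: electronic energy, in the gas phase.

The cyclopentyl member's barrier stands at 13.6 kcal/mol and the (methoxycarbonyl)methyl member's at 12.3 kcal/mol at B3LYP/def2-SVP; the gap is 1.3 kcal/mol, and the lower barrier is the (methoxycarbonyl)methyl member's.

The barriers at B3LYP-D3(BJ)/def2-SVP are 13.8 kcal/mol for the cyclopentyl member and 14.5 kcal/mol for the (methoxycarbonyl)methyl member: the two lie 0.7 kcal/mol apart, too close to call.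

Between B3LYP/def2-SVP and B3LYP-D3(BJ)/def2-SVP the two barriers move by +0.2 kcal/mol (the cyclopentyl member) and +2.2 kcal/mol (the (methoxycarbonyl)methyl member); taken as the (methoxycarbonyl)methyl member's barrier less the cyclopentyl member's, the gap is -1.3 kcal/mol at B3LYP/def2-SVP and +0.7 kcal/mol at B3LYP-D3(BJ)/def2-SVP, a move of 2.0 kcal/mol.

With 155 pairs of 129 reactions of this class counted, the sizes of the moves have these medians: 0.6 kcal/mol for a barrier, 0.3 kcal/mol for a gap; for eight of ten gaps the move is 0.6 kcal/mol or less; among the 65 pairs with a called gap at B3LYP/def2-SVP the order is the same at B3LYP-D3(BJ)/def2-SVP for 56, the other way round for none and too close to call for 9; this pair is one of those counted.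

As for a further pair of this class, take the gap at B3LYP/def2-SVP as the estimate of the gap at B3LYP-D3(BJ)/def2-SVP, usually to within 0.6 kcal/mol; the barriers themselves move at least twice as far: 0.6 kcal/mol in the median against 0.3 kcal/mol; what is counted is what the change of level does to a pair's gap, not the error of either level.

This pair's gap moves by 2.0 kcal/mol, beyond the allowance of 0.6 kcal/mol; and the order that is called at B3LYP/def2-SVP cannot be called at B3LYP-D3(BJ)/def2-SVP.

How often such an estimate holds was counted on some computed cases of the class; for further cases it may hold less often.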